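How high is the barrier when a hydride on ruthenium meets the ketone of a sugar nucleoside? The step runs as follows: `Cc1cn([C@@H]2O[C@H](CO)[C@H](O)[C@H](O)[C:4]2=[O:5])c(=O)[nH]c1=O.[RuH2:6]<-1<-2(<-[P](CC[NH:3]1CC[P]2(C)C)(C)C)<-[C-]#[O+]>>Cc1cn([C@@H]2O[C@H](CO)[C@H](O)[C@H](O)[C@@H:4]2[O-:5])c(=O)[nH]c1=O.[RuH+:6]<-1<-2(<-[C-]#[O+])<-[P](C)(C)CC[NH:3]2CC[P]1(C)C`

The step is the shift of a hydride from a pincer complex of ruthenium to a carbonyl group, as far as the ion pair. As the drawing has it, C4-H6 forms, and Ru6-H6 breaks. Both geometries and energies are those of OrbMol v2 (a neural network potential). In the drawing an arrow marks a bond for which the ligand gives both electrons. The ligands on Ru6 at the start include carbon monoxide and an amine pincer with two dimethylphosphino arms. The pincer holds Ru6 through N3 and both phosphorus atoms, N3 bears H3, and the metal carries a further hydride besides H6. The acceptor C4 belongs to a six-membered ring containing one oxygen; it is bonded on one side to the carbon bearing that ring oxygen and a thymine nitrogen, and on the other to a carbon bearing a hydroxyl. At the start the two molecules make up a single complex.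

The forecaster had the drawing, the kind of step, the method and a note on the starting form, and no number. The forecaster reasoned that H6 stood opposite the other hydride, which left the Ru6-H6 bond long and strongly hydridic despite the carbon monoxide, while the compact dimethylphosphino arms let the ketone approach. It judged C4 an unusually electrophilic ketone, flanked by the carbon bearing the ring oxygen and the electron-poor ring nitrogen and by a hydroxyl-bearing carbon, and it reasoned that these withdrawing groups lowered the barrier and helped to stabilise the charge developing on O5. It expected H3 to hold O5 ever more firmly as that charge built, perhaps with help from nearby hydroxyl or ring carbonyl groups. It reasoned that a pre-associated start had already spent some of its attraction, and it therefore judged the barrier modest. It granted that charge separation in the gas phase normally costs a great deal, but it expected tight ion contact, with the alkoxide held by H3 and perhaps leaning toward an open site on the metal, and a new carbon-hydrogen bond in place of a weak metal-hydride bond, to leave the step slightly uphill. With a reactive hydride and an activated ketone, the forecaster expected an early saddle point, with C4-H6 still long and Ru6-H6 only a little stretched.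

OrbMol v2 imitates ωB97M-V/def2-TZVPD; a small network trained at this level on like steps corrected the electronic energies. Electronic energies hold no zero-point energy, while a hydrogen moves in this step. Counting starts at the starting minimum, in gas-phase electronic energy. The answer to the opening question is a saddle point 2.2 kcal/mol above the start. Just one starting arrangement and conformer of the partners was followed. The guess for the barrier, 7.0 kcal/mol, lay 4.8 kcal/mol too high. The step ends 4.5 kcal/mol below its start. For the end minus the start the forecast stood at 1.0 kcal/mol, 5.5 kcal/mol too high. One barrier of the step, forward or back, is near the method's error.

The geometry at the transition state comes next. At the saddle point C4-H6 stands at 1.76 Å, and Ru6-H6 comes to 1.76 Å in the transition state. On C4-H6 in the transition structure the forecaster said 1.65 Å, which is 0.11 Å too short, and the guess of 1.83 Å for Ru6-H6 at the saddle turned out 0.07 Å too long. O5···H3 reads 2.03 Å at the transition state, and N3-H3 is 1.02 Å at the saddle. At the saddle point the angle Ru6-H6-C4 comes to 147°, and at the transition state the angle N3-H3-O5 comes to 149°. At the transition state O5-C4 comes to 1.23 Å. Ru6-N3 is 2.19 Å at the saddle point.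

The two minima need a word of their own. No bond lengths are given for the start and the end, as too few were checked. H3 stays on N3, and at the end it holds O5 in an ion pair, and its own move was not followed. Though it is not drawn, at the end H6 is still held by Ru6 as well. Just this one step of the cycle was computed.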